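`C[C:6](/[CH:5]=[C:2](/c1ccc([N+](=O)[O-])cc1)[CH:9]=[CH2:1])=[C:4]=O`

Which bonds have to be made and broken here, and is C4-C1 among them? You read that off the reaction: `C[C:6](/[CH:5]=[C:2](/c1ccc([N+](=O)[O-])cc1)[CH:9]=[CH2:1])=[C:4]=O>>C[C:6]1=[CH:5][C:2](c2ccc([N+](=O)[O-])cc2)=[CH:9][CH2:1][C:4]1=O`. As drawn, from left to right, this step is a six-electron ring closure of a dienylketene to a cyclohexa-2,4-dienone.

What do you have on the left? An open chain of six carbons, C1, C9, C2, C5, C6 and C4, with an oxygen on C4. C1 is a methylene end, doubly bonded to C9. C2 is doubly bonded to C5 and carries a phenyl ring with a nitro group para to the point of attachment. C6 carries a methyl group and is doubly bonded to C4, the ketene carbon, which also holds the oxygen by a double bond.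

And the bond to be made? C4-C1 forms and joins the two ends of the chain. It is the one new bond, and none breaks as drawn. What becomes of the double bonds? C9-C1 drops to a single bond, C5-C2 drops to a single bond, and C4-C6 drops to a single bond. C2-C9 rises to a double bond, and C6-C5 rises to a double bond.

What stands on the right? A ring of six carbons, with C4 as a ketone carbon between C1 and C6. C1 is a ring methylene with two hydrogens, C6 bears the methyl group, and C2 bears the nitrophenyl group. C5 and C9 have one hydrogen each.

Barriers are told in electronic energy, at B3LYP-D3(BJ)/def2-SVP; every structure stays as optimised in the gas phase; a solvent model changes the energy alone; a barrier is counted from the minimum at the reactant end of the path. From the gas phase to a conductor-like polarizable continuum model of toluene this step's barrier goes from 6.4 kcal/mol to 6.1 kcal/mol; that makes a shift of -0.3 kcal/mol. Among the steps counted for the class, 67 in all, this change of medium moves the barrier by -0.2 kcal/mol in the median; -0.3 kcal/mol to -0.1 kcal/mol covers eight of ten steps; this step, itself counted, lies at the lower edge of that span. With a further step of the class in view, the class's rule gives that step's barrier in the conductor-like model of toluene as the one in the gas phase less 0.2 kcal/mol; the margin on that is 0.1 kcal/mol, the farthest that the span runs from its median; the margin speaks of the shift alone and leaves open whether the continuum model is right. Carried out on this step, the rule gives 6.4 kcal/mol less 0.2 kcal/mol, that is 6.2 kcal/mol; the calculation in the conductor-like model of toluene gives 6.1 kcal/mol, and that leaves 0.1 kcal/mol, inside the margin; had nothing been taken off, 0.3 kcal/mol would lie between the two.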